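Here is the step on the board: `CC(C)(C)[C:1]1=[CH:3][CH2:4][S:5][CH:7]=[CH:6]1>>CC(C)(C)/[C:1]([CH:3]=[CH2:4])=[CH:6]/[CH:7]=[S:5]`. Let us begin on the left, with what sits where. A tert-butyl group stands on C1, and it is the one substituent on the ring. C1 has C3 and C6 as its ring neighbours, each carrying one hydrogen. C4 is the methylene carbon, bonded to C3 and to S5, and on the other side of the sulfur lies C7, with one hydrogen. The ring has six atoms. C1 is no end of the bond that goes: it reaches C4 through C3.

Now we read across the arrow. S5-C4 breaks. S5-C7 rises to a double bond, and C4-C3 and C1-C6 each rise to a double bond as well. C3-C1 drops to a single bond, and C6-C7 drops to a single bond too. On the right we have a chain with a methylene end at C4 and sulfur at the far end on C7, and the tert-butyl group is still on C1.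

The step drawn here, read from left to right, is a six-electron ring opening of a 2H-thiopyran, in which the bond from sulfur to the saturated ring carbon breaks, to an open-chain thiocarbonyl compound with a cis middle double bond.

We optimise the saddle point and the minima on both sides at B3LYP-D3(BJ)/def2-SVP, and each other level on our list is a single point on those geometries. Two questions stand open. How high is the saddle point above the ring, and how far does that number differ from one level to the next? And what does the open chain cost relative to the ring at each level?

The level is B3LYP-D3(BJ)/def2-SVP in the gas phase, the energies are given in electronic energy and a barrier is counted from the reactant at its lowest located minimum, unless something else is named.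

Let us take the shifts before the barriers. We begin by keeping the basis set and taking the dispersion correction off. In electronic energy in the gas phase, the change from B3LYP-D3(BJ)/def2-SVP to B3LYP/def2-SVP//B3LYP-D3(BJ)/def2-SVP moves the barrier, counted from the reactant at its lowest located minimum, by 0.0 kcal/mol: the two values count as about the same. Next we put the correction back and change the basis set alone. In electronic energy in the gas phase, the change from B3LYP-D3(BJ)/def2-SVP to B3LYP-D3(BJ)/def2-TZVP//B3LYP-D3(BJ)/def2-SVP moves the barrier, counted from the reactant at its lowest located minimum, by 0.4 kcal/mol: the two values count as about the same. Then we keep that basis set and write a different functional on the board. In electronic energy in the gas phase, the change from B3LYP-D3(BJ)/def2-SVP to M06-2X/def2-TZVP//B3LYP-D3(BJ)/def2-SVP raises the barrier, counted from the reactant at its lowest located minimum, by 6.8 kcal/mol.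

Now the barriers themselves for opening this ring, in the same sequence of levels, with the level of the geometry at the head. With the saddle point and the minima on both sides kept as optimised at B3LYP-D3(BJ)/def2-SVP, the barrier in electronic energy above the reactant at its lowest located minimum in the gas phase comes to 24.6 kcal/mol at B3LYP-D3(BJ)/def2-SVP, 24.6 kcal/mol at B3LYP/def2-SVP, 25.0 kcal/mol at B3LYP-D3(BJ)/def2-TZVP and 31.4 kcal/mol at M06-2X/def2-TZVP.

We turn to the other end of the path, the open chain set against the ring, and keep the same sequence.

For this ring opening, the calculation finds a reaction energy that comes to 16.1 kcal/mol in electronic energy between the reactant and the product, each at its lowest located minimum at B3LYP-D3(BJ)/def2-SVP in the gas phase. Next comes a reaction energy that comes to 14.7 kcal/mol in electronic energy between the reactant and the product, each at its lowest located minimum at B3LYP/def2-SVP//B3LYP-D3(BJ)/def2-SVP in the gas phase. After it stands a reaction energy that comes to 15.4 kcal/mol in electronic energy between the reactant and the product, each at its lowest located minimum at B3LYP-D3(BJ)/def2-TZVP//B3LYP-D3(BJ)/def2-SVP in the gas phase. The row closes with a reaction energy that comes to 19.1 kcal/mol in electronic energy between the reactant and the product, each at its lowest located minimum at M06-2X/def2-TZVP//B3LYP-D3(BJ)/def2-SVP in the gas phase.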